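Bonds to make and break in `CC(=O)[N-:7][N+:2](C)=[CH2:5].CNC(=O)[CH:3]=[CH2:4]>>CNC(=O)[C@@H:3]1[N:7](C(C)=O)[N:2](C)[CH2:5][CH2:4]1`: C5-C4 and N7-C3 are the two that form, and none breaks.

The step drawn here, read from left to right, is a 1,3-dipolar cycloaddition of an azomethine imine to an alkene.

C5-N2 drops to a single bond. C4-C3 drops to a single bond as well.

Start with the azomethine imine, `CC(=O)[N-:7][N+:2](C)=[CH2:5]`. Its reacting chain runs C5, N2, N7. N2 carries the formal positive charge, a methyl group and the double bond to C5. C5 is a methylene end, with two hydrogens and no other substituent. N7 carries the formal negative charge and an acetyl group, and it has no hydrogen. The molecule as a whole is neutral, with its two opposite formal charges on neighbouring nitrogens.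

The alkene is `CNC(=O)[CH:3]=[CH2:4]`. C4 is its unsubstituted methylene end. C3 carries one hydrogen and the carbonyl carbon of a methylamide group, whose nitrogen bears a methyl group and one hydrogen. None of the atoms of that amide group carries a label, and its bonds stay as drawn.

The pairing as drawn joins the two methylene ends, C5 and C4, and joins the two substituted ends, N7 with its acetyl group and C3 with its amide group.

The product, `CNC(=O)[C@@H:3]1[N:7](C(C)=O)[N:2](C)[CH2:5][CH2:4]1`, has one new five-membered ring, made of N7, N2, C5, C4 and C3, and no formal charges. N7 keeps its acetyl group as a ring nitrogen, N2 keeps its methyl group, and C3 is now a stereocentre, drawn in one configuration.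

The saddle point of this step has the shape exo, with the amide carbonyl group on C3 turned s-trans to the reacting C4-C3 double bond.

On geometries from B3LYP-D3(BJ)/def2-SVP throughout: electronic energies in the gas phase, with barriers from the separated molecules.

This step's barrier is 9.1 kcal/mol at M06-2X/def2-TZVP and 8.8 kcal/mol at ωB97M-V/def2-TZVP: it moves by -0.3 kcal/mol.

The 95 steps of its class computed alike show -0.2 kcal/mol in the median for that change, eight of ten between -0.7 kcal/mol and +0.1 kcal/mol: this step lies inside that span.

A small median move, -0.2 kcal/mol: on a next step of this class computed alike allow for 0.5 kcal/mol around the barrier at M06-2X/def2-TZVP with the median added: so near the sum came to the barrier at ωB97M-V/def2-TZVP in eight of ten or more of these steps.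

On this step itself 9.1 kcal/mol with the median added gives 8.9 kcal/mol, 0.1 kcal/mol from the 8.8 kcal/mol at ωB97M-V/def2-TZVP: within that allowance.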